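The case concerns two small molecules and the exchange of atoms between them, drawn as `C[C:8](C)=[CH2:2].C[CH:4]([NH2:1])[NH2:5]>>[H]/[N:5]=[CH:4]\C.C[C:8](C)([CH3:2])[NH2:1]`. In `C[C:8](C)=[CH2:2]` the methylene end C2 is double-bonded to C8, and C8 carries two methyl groups. In `C[CH:4]([NH2:1])[NH2:5]` the carbon C4 carries one methyl group, one hydrogen and two nitrogens, N1 and N5, and H5 is one of the hydrogens on N5. One product, `[H]/[N:5]=[CH:4]\C`, keeps C4 and N5 together with the methyl group on C4. The other, `C[C:8](C)([CH3:2])[NH2:1]`, has N1 on C8, and C2 is now a third methyl group on that carbon.

Comparing the two sides, C2-H5 and C8-N1 are new bonds, while H5-N5 and N1-C4 are lost. C4-N5 rises to a double bond, and C8-C2 drops to a single bond. The atoms C2, C8, N1, C4, N5 and H5 form a ring of six atoms at the transition state.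

From these structures the forecaster reasoned that the two methyl groups on C8 would stabilize the positive charge developing there as H5 began to move onto C2. It expected that charge to let the hydrogen transfer run ahead. It reasoned that N1 would then close onto C8 and that N1-C4 would let go only as the new bond gained strength. The forecaster expected C2-H5 to change before N1-C4. It reasoned that a stepwise path would need a charge separation that could not be sustained, and it expected one transition state with no discrete intermediate. The forecaster reasoned that the barrier should reflect the cost of breaking a carbon-nitrogen and a nitrogen-hydrogen bond while several atoms rehybridized. It also reasoned that a reaction close to thermoneutral should have its transition state near the middle of the path.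

Two conventions govern what comes next. For the path, the level is B3LYP-D3(BJ)/def2-SVP in the gas phase and the energies are given in electronic energy, unless something else is named; a barrier is counted from the complex of the two partners. In addition, the bond orders are of Wiberg's kind, in the IAO basis and the charges are IAO charges.

The molecule offers four contacts to look at: the two new links and the two old bonds that they replace. At 1% of the stretch of the path in which the bonds change the electronic energy at B3LYP-D3(BJ)/def2-SVP in the gas phase is 25.1 kcal/mol above the complex of the two partners, with C2-H5 at 2.10 Å (bond order 0.04), C8-N1 at 2.18 Å (0.13), H5-N5 at 1.02 Å (0.88), N1-C4 at 1.47 Å (0.96).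

Where along this path does the saddle point lie? The transition state lies at 44% of the stretch of the path in which the bonds change. What do the same four contacts look like there? The optimised structure has at 44% of the stretch of the path in which the bonds change the electronic energy at B3LYP-D3(BJ)/def2-SVP in the gas phase is 52.3 kcal/mol above the complex of the two partners, with C2-H5 at 1.56 Å (bond order 0.38), C8-N1 at 1.60 Å (0.80), H5-N5 at 1.21 Å (0.54), N1-C4 at 1.63 Å (0.75). The blind forecast that the transition state would be central holds: judged by how far the bond changes have come, the transition state is central.

How high is that saddle point? The climb to it comes out as a 52.3 kcal/mol barrier in electronic energy above the complex of the two partners at B3LYP-D3(BJ)/def2-SVP in the gas phase. Beside it stands a 54.9 kcal/mol barrier in electronic energy above the complex of the two partners at ωB97M-V/def2-TZVP//B3LYP-D3(BJ)/def2-SVP in the gas phase. On the height, the blind forecast of 41.0 kcal/mol for the barrier in electronic energy above the complex of the two partners at B3LYP-D3(BJ)/def2-SVP in the gas phase came out 11.3 kcal/mol too low.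

How many stages does the path have? The blind forecast that the path would run in one stage holds: the path runs in one stage.

How do the four changes stand against each other at the saddle point? At the transition state, C8-N1 is further along than C2-H5, and at the transition state, N1-C4 is less advanced than C8-N1. For the hydrogen in transit, H5-N5 and C2-H5 are about equally far along at the transition state.

The same question can be put to the whole path, with the new carbon-nitrogen link as the reference. Along the path C2-H5 lags behind C8-N1, and along the path H5-N5 lags behind C8-N1. The forecaster's guess that the hydrogen transfer would run ahead of N1 closing onto C8 therefore does not hold. Along the path C8-N1 changes before N1-C4. The two bonds at the moving hydrogen form a pair of their own: along the path H5-N5 and C2-H5 change together. Regarding the sequence of events, the blind forecast that C2-H5 would change before N1-C4 along the path has the numbers leaning for it: they put C2-H5 ahead of N1-C4, though not by enough on every measure for a firm call.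

The next place to look lies beyond the saddle point, with the same four contacts in view. At 75% of the stretch of the path in which the bonds change the electronic energy at B3LYP-D3(BJ)/def2-SVP in the gas phase is 22.9 kcal/mol above the complex of the two partners, with C2-H5 at 1.10 Å (bond order 0.88), C8-N1 at 1.48 Å (0.97), H5-N5 at 1.89 Å (0.07), N1-C4 at 2.00 Å (0.27). At 75% of that stretch the path is not yet at its end: the energy there lies 25.6 kcal/mol above the minimum at the product end of the path. The calculation gives a -2.7 kcal/mol reaction energy in electronic energy between the minima at the two ends of the path at B3LYP-D3(BJ)/def2-SVP in the gas phase.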